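The forecaster had the drawn reaction, the list of changing bonds, the level and the medium. Every number of the calculation stayed hidden from it. The reaction as drawn is `c1ccc(/C=N/O[C@@H]2C[N:9](CC2)Cc2ccccc2)cc1C(F)(F)F.C([CH2:7][Br:2])=C>>C=C[CH2:7][N@@+:9]1(Cc2ccccc2)CC[C@H](O/N=C/c2cccc(C(F)(F)F)c2)C1.[Br-:2]`.

What do the structures themselves say? N9 is the ring nitrogen of the substrate and bears a benzyl group. C7 is the carbon of the allyl bromide that carries Br2. N9-C7 forms and C7-Br2 breaks. The product side holds a quaternary nitrogen with a positive charge, and a bromide anion.

The drawing shows a displacement of halide from an alkyl halide by a tertiary amine.

How high should the barrier be? The forecaster reasoned that charge would separate between two neutral molecules. It argued that only the mutual attraction of the separating charges would stabilise them, and that this would push the barrier up. Other features should bring it down again. The forecaster expected the neighbouring vinyl group to make substitution at C7 easier. It also judged bromide a good leaving group and N9 a fairly basic amine. The forecaster thought that the attraction between the large substrate and the allyl bromide would lower the barrier further. It inferred one barrier height from these opposing terms.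

How long should the two changing bonds be at the saddle point? The forecaster pictured a strongly polar, late transition state. It expected C7-Br2 to be stretched well beyond its normal length, and it expected N9-C7 to be clearly advanced but longer than a finished bond.

Now the calculation. Barriers start from the separated molecules, as gas-phase electronic energy, except where stated. Behind both geometries and energies stands a neural network potential, OrbMol v2.

The barrier comes first. The step has a barrier of 19.9 kcal/mol. The blind forecast of 11.0 kcal/mol for the barrier lay 8.9 kcal/mol too low. A single initial conformer stands behind the barrier.

Two more measures enter here. The charges and the Wiberg bond orders are from GFN2-xTB.

Where does the charge go? The substrate has given up charge at the transition state, and the allyl bromide has taken up charge at the transition state.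

Next, the bond that breaks. The reactant has C7-Br2 of length 1.96 Å at the reactant end of the path, and the saddle point shows C7-Br2 of length 2.55 Å in the transition structure. The guess of 2.50 Å for C7-Br2 ended up 0.05 Å too short. That same structure carries a bond order of 0.46 for C7-Br2.

That leaves the bond that forms. The optimised product has N9-C7 at 1.52 Å at the product end of the path. The saddle point has a bond order of 0.34 for N9-C7 at the transition state, with N9-C7 at 2.00 Å in the transition structure. The forecast of 2.10 Å for N9-C7 was 0.10 Å too long. The potential was trained to match ωB97M-V/def2-TZVPD.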